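`COC(=O)C[N-:9]/[N+:2](C)=[N:4]/C.C[C:5]#[CH:3]`

Note to self, so I can rebuild this step from the structures alone.

Five atoms make up the ring in which the bonds change: N9, N2 and N4 from one molecule, C5 and C3 from the other. Drawn with labels, the step is `COC(=O)C[N-:9]/[N+:2](C)=[N:4]/C.C[C:5]#[CH:3]>>COC(=O)C[N:9]1[N:2](C)[N:4](C)[C:5](C)=[CH:3]1`.

The step drawn here, read from left to right, is a 1,3-dipolar cycloaddition of an azimine to an alkyne.

Start with the three-nitrogen chain, `COC(=O)C[N-:9]/[N+:2](C)=[N:4]/C`. N9 carries the negative formal charge and, besides N2, a methylene group that leads on to the methyl ester. N2 carries the positive formal charge and a methyl group. N4 is double-bonded to N2 and carries a methyl group of its own. The other partner, `C[C:5]#[CH:3]`, has a terminal triple bond: C5 holds a methyl group, and C3 holds one hydrogen.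

Now the right-hand side, `COC(=O)C[N:9]1[N:2](C)[N:4](C)[C:5](C)=[CH:3]1`. Two bonds form, N4-C5 and N9-C3. The drawn ring is five-membered, with its three nitrogens in a row. So the methyl-bearing carbon C5 ends up on N4, and C3 ends up on N9, the nitrogen with the ester arm. N4-N2 drops to a single bond. C5-C3 is triple on the left and double on the right, and it is the one double bond left in the ring. The formal charges on N9 and N2 are gone in the drawing. Nothing changes inside the ester arm, and each methyl group stays on its atom.

That is all the structures give me. Now the conventions of the calculation: here the level is B3LYP-D3(BJ)/def2-SVP in the gas phase, energies are told in electronic energy and a barrier is measured from the complex of the two partners, save where something else is named. Also, by bond order is meant the Wiberg bond order in the IAO basis.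

The path has a single stage.

Where does the transition state lie? 43% of the stretch of the path in which the bonds change lies before the transition state.

How far have the two forming bonds come there? Early or late is judged here by the bond orders: on average the two forming bonds have come 34% of their way at the transition state (early under 40%, late over 60%), which makes it early; the place on the way, in per cent of the stretch, is a second measure.

And how high does the transition state stand? The climb comes out in the calculation as a barrier of 22.0 kcal/mol above the complex of the two partners, in electronic energy at B3LYP-D3(BJ)/def2-SVP in the gas phase. Right beside it goes a barrier of 25.3 kcal/mol above the complex of the two partners, in electronic energy at ωB97M-V/def2-TZVP//B3LYP-D3(BJ)/def2-SVP in the gas phase.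

Back to the path, and to the atoms N4, C5, N9 and C3. Take N4-C5 and N9-C3 as the calculation has them: once 49% of the stretch of the path in which the bonds change lies behind, the electronic energy at B3LYP-D3(BJ)/def2-SVP in the gas phase has come to 21.5 kcal/mol above the complex of the two partners; N4-C5 measures 2.10 Å (bond order 0.43), N9-C3 measures 2.04 Å (0.46).

Same two bonds again, N4-C5 and N9-C3: once 96% of that stretch lies behind, the energy has come to -24.8 kcal/mol; N4-C5 measures 1.53 Å (bond order 1.00), N9-C3 measures 1.54 Å (0.95).

At 96% of that stretch the path is not yet at its end: the energy there lies 15.8 kcal/mol above the minimum at the product end of the path. For the whole step the calculation gives a reaction energy that comes to -40.6 kcal/mol between the minima at the two ends of the path, in electronic energy at B3LYP-D3(BJ)/def2-SVP in the gas phase.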